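`Fc1cccc([C:5]#[CH:9])c1.C[S:6][OH:4]`

C5-H4, C9-S6 and O4-H4 are the three bonds to make or break in `Fc1cccc([C:5]#[CH:9])c1.C[S:6][OH:4]>>C[S@:6](/[CH:9]=[CH:5]/c1cccc(F)c1)=[O:4]`. The step drawn here, read from left to right, is a syn addition of a sulfenic acid to an alkyne over five centres, giving the vinyl sulfoxide. The left side holds two molecules. The alkyne `[CH:9]#[C:5]c1cccc(F)c1` is a benzene ring carrying a fluorine and a terminal alkyne, meta to each other; C5 is the alkyne carbon attached to the ring, and C9 is the end carbon, which carries one hydrogen. The sulfenic acid `C[S:6][OH:4]` has a methyl group on S6, and S6 is bonded to O4, which carries H4. The right side holds one molecule, the vinyl sulfoxide `C[S@@:6](=[O:4])/[CH:9]=[CH:5]/c1cccc(F)c1`. On that side C5-H4 and C9-S6 are new, and O4-H4 is gone: H4 passes from O4 to C5. C5-C9 is drawn as a triple bond on the left and a double bond on the right. C5 bears the aryl ring, the former H4 and C9, while C9 bears S6 and its own hydrogen. Across the double bond the ring and S6 are drawn trans, which places H4 and S6 on the same side. S6 carries the methyl group, C9 and O4, and the sulfur-oxygen bond is drawn single on the left and double on the right. The sulfur of the product is drawn with a defined configuration. By reaction energy is meant the difference between the separate, relaxed molecules of the two sides; the comparison is of electronic energies in the gas phase; the geometries come from B3LYP-D3(BJ)/def2-SVP and stay the same at both levels. The reaction energy of this step is -26.7 kcal/mol at B3LYP-D3(BJ)/def2-SVP, -31.4 kcal/mol at ωB97M-V/def2-TZVP; that is a shift of -4.7 kcal/mol. Among the 339 steps counted for this class, the median shift is -4.4 kcal/mol and eight of ten fall between -5.1 kcal/mol and -2.8 kcal/mol; among those counted, this step lies inside that span. For a further step in this class, the reaction energy at ωB97M-V/def2-TZVP is estimated as the one at B3LYP-D3(BJ)/def2-SVP less 4.4 kcal/mol; 1.6 kcal/mol is the margin, that span's farthest reach from its median; what the margin covers is the shift's spread among the counted steps, not the error of either level. Applied to this step, the rule turns -26.7 kcal/mol into -31.1 kcal/mol (less 4.4 kcal/mol); the value computed at ωB97M-V/def2-TZVP is -31.4 kcal/mol; the two values lie 0.3 kcal/mol apart, inside the margin; without the median shift the two values lie 4.7 kcal/mol apart.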